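Question: for the step `C[C:3]#[N+:9][CH2-:2].CS[CH:4]=[CH2:6]>>CS[C@@H:4]1[CH2:2][N:9]=[C:3](C)[CH2:6]1`, which bonds change between which atoms, what does its barrier come to in two kinds of calculation on one set of geometries, and what does that say for a next step of its class?

The bonds to be made are C3-C6 and C2-C4, and C4-C6 drops to a single bond. The step drawn here, read from left to right, is a 1,3-dipolar cycloaddition of a nitrile ylide to an alkene.

The ylide is drawn as a chain of three heavy atoms, C3, N9 and C2, with a methyl group on C3. C3 is triply bonded to N9, and N9 carries a formal positive charge. N9 is singly bonded to C2, a methylene carbon with a formal negative charge. The two formal charges cancel, leaving the molecule neutral overall. The two ends of the chain, C3 and C2, are the atoms that take up the new bonds.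

The alkene is methyl vinyl sulfide. C4 bears one hydrogen and a methylthio group attached through sulfur, and C6 is a terminal methylene carbon with two hydrogens. The methylthio-bearing carbon C4 meets the methylene end C2 of the ylide, and the terminal carbon C6 meets C3, the ylide carbon with the methyl group.

New in the product is a five-membered ring of C4, C2, N9, C3 and C6, made up of one nitrogen and four carbons. N9 is neutral and doubly bonded to C3, which keeps its methyl group. C2 and C6 are ring methylene carbons. C4 keeps its hydrogen and its methylthio group and is the one stereocentre of the product, drawn with a defined configuration.

Gas phase, electronic energies, barriers from the separated molecules; the geometries come from B3LYP-D3(BJ)/def2-SVP. This step's barrier is 12.6 kcal/mol at B3LYP/def2-SVP and 5.8 kcal/mol at B3LYP-D3(BJ)/def2-SVP: it moves by -6.8 kcal/mol. The 102 steps of its class computed alike show -7.1 kcal/mol in the median for that change, eight of ten between -8.1 kcal/mol and -6.3 kcal/mol: this step lies inside that span. A next step of this class computed alike: its barrier at B3LYP/def2-SVP plus the class's median, give or take 1.0 kcal/mol, is what to expect at B3LYP-D3(BJ)/def2-SVP: it held in eight of ten or more of these steps. For this step too the sum came within the allowance: 5.5 kcal/mol, 0.3 kcal/mol from its barrier at B3LYP-D3(BJ)/def2-SVP.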